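`c1ccc([C:1](=[O:7])[N-:2][N+:3]#[C:6]c2ccccc2)cc1`

Every member of this series carries the same chain of five atoms: O7 doubly bonded to C1, C1 bonded to N2, N2 bonded to N3, and N3 triply bonded to C6. As drawn, N2 bears a formal negative charge and N3 a formal positive charge. C6 bears a phenyl group in all eight members, and C1 bears the group that varies. The phenyl member displays the arrangement in its labelled form: `c1ccc([C:1](=[O:7])[N-:2][N+:3]#[C:6]c2ccccc2)cc1>>c1ccc(-[c:1]2[o:7][c:6](-c3ccccc3)[n:3][n:2]2)cc1`. In its reactant, `O=C([N-][N+]#Cc1ccccc1)c1ccccc1`, the two carbons of the chain therefore carry the same group, a feature that belongs to this member alone.

The reaction joins the two ends of the chain within one molecule, with no second reactant involved. C6-O7 is the new bond, the one bond that the structures show forming, and none breaks. In the same step N2-C1 rises to a double bond and C1-O7 drops to a single bond. C6-N3, drawn as a triple bond in the reactant, is a ring bond in the product. Each product, such as `c1ccc(-c2nnc(-c3ccccc3)o2)cc1`, contains a five-membered ring of one oxygen, two nitrogens and two carbons.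

The variation lies on one atom of the chain. The group on C1 is bonded directly to the carbon that carries O7, and its attached atom stands two bonds from O7 and four bonds from C6 along the chain. Four groups can be distinguished by what they share as drawn.

In the first set, an all-carbon six-membered ring is bonded to C1. Besides the phenyl member, it holds the 4-cyanophenyl member, `N#Cc1ccc(C(=O)[N-][N+]#Cc2ccccc2)cc1`, with a cyano group at the para position. It also holds the 3,5-difluorophenyl member, `O=C([N-][N+]#Cc1ccccc1)c1cc(F)cc(F)c1`, with a fluorine at both meta positions, and the 3-(trifluoromethyl)phenyl member, `O=C([N-][N+]#Cc1ccccc1)c1cccc(C(F)(F)F)c1`, with a trifluoromethyl group at one meta position.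

In the second set, a ring nitrogen replaces a ring carbon: at the para position in the 4-pyridyl member, `O=C([N-][N+]#Cc1ccccc1)c1ccncc1`, and at a meta position in the 3-pyridyl member, `O=C([N-][N+]#Cc1ccccc1)c1cccnc1`. None of these six-membered rings has a substituent or a nitrogen at an ortho position.

The third set is the 2-furyl member, `[O:7]=[C:1]([N-:2][N+:3]#[C:6]c1ccccc1)c1ccco1`, whose five-membered ring has its oxygen bonded directly to the ring carbon attached to C1. The fourth is the trifluoromethyl member, `[O:7]=[C:1]([N-:2][N+:3]#[C:6]c1ccccc1)C(F)(F)F`, in which C1 is bonded to a carbon bearing three fluorines and no ring is attached at this position.

Three questions remain open. How high is the barrier to closure in each member, and how wide is the spread? Does the reaction energy change from member to member along with the barrier? At the transition state, how long is the forming bond, and what charge do its two atoms carry?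

The barriers come first. What follows is electronic energy at ωB97M-V/def2-TZVP on geometries from B3LYP-D3(BJ)/def2-SVP in the gas phase wherever nothing else is named, with each barrier counted from the minimum at the reactant end of the path. For this ring closure, in rising order of the barrier in electronic energy above the minimum at the reactant end of the path at ωB97M-V/def2-TZVP//B3LYP-D3(BJ)/def2-SVP in the gas phase: the 3-pyridyl member, 5.0 kcal/mol, and the phenyl member, 5.1 kcal/mol, and the 3-(trifluoromethyl)phenyl member, 5.2 kcal/mol, and the 4-pyridyl member, 5.3 kcal/mol, and the 2-furyl member, 5.4 kcal/mol, and the 3,5-difluorophenyl member, 5.4 kcal/mol, and the 4-cyanophenyl member, 5.4 kcal/mol, and the trifluoromethyl member, 5.9 kcal/mol, about the same. The eight members cover a range of 0.9 kcal/mol between the lowest and the highest value of the barrier in electronic energy above the minimum at the reactant end of the path at ωB97M-V/def2-TZVP//B3LYP-D3(BJ)/def2-SVP in the gas phase in the series.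

The next question concerns the far end of the path, taken set by set. Among the all-carbon rings, the calculation reaches a reaction energy of -40.9 kcal/mol in electronic energy between the minima at the two ends of the path at ωB97M-V/def2-TZVP//B3LYP-D3(BJ)/def2-SVP in the gas phase for the phenyl member. The cyano group at the para position comes with a reaction energy of -39.3 kcal/mol in electronic energy between the minima at the two ends of the path at ωB97M-V/def2-TZVP//B3LYP-D3(BJ)/def2-SVP in the gas phase for the 4-cyanophenyl member. The two fluorines at the meta positions come with a reaction energy of -39.5 kcal/mol in electronic energy between the minima at the two ends of the path at ωB97M-V/def2-TZVP//B3LYP-D3(BJ)/def2-SVP in the gas phase for the 3,5-difluorophenyl member. The single group at a meta position comes with a reaction energy of -39.8 kcal/mol in electronic energy between the minima at the two ends of the path at ωB97M-V/def2-TZVP//B3LYP-D3(BJ)/def2-SVP in the gas phase for the 3-(trifluoromethyl)phenyl member.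

The rings that contain nitrogen follow. With the nitrogen at a meta position, the computed path has a reaction energy of -40.1 kcal/mol in electronic energy between the minima at the two ends of the path at ωB97M-V/def2-TZVP//B3LYP-D3(BJ)/def2-SVP in the gas phase for the 3-pyridyl member. With the nitrogen at the para position, it has a reaction energy of -40.1 kcal/mol in electronic energy between the minima at the two ends of the path at ωB97M-V/def2-TZVP//B3LYP-D3(BJ)/def2-SVP in the gas phase for the 4-pyridyl member. The five-membered ring on C1 goes with a reaction energy of -39.3 kcal/mol in electronic energy between the minima at the two ends of the path at ωB97M-V/def2-TZVP//B3LYP-D3(BJ)/def2-SVP in the gas phase for the 2-furyl member. The three fluorines on the carbon attached to C1 go with a reaction energy of -37.1 kcal/mol in electronic energy between the minima at the two ends of the path at ωB97M-V/def2-TZVP//B3LYP-D3(BJ)/def2-SVP in the gas phase for the trifluoromethyl member.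

The remaining question concerns the saddle point itself, and two definitions are needed for it. By bond order is meant the Wiberg bond order in the IAO basis, by charge the IAO charge, at B3LYP-D3(BJ)/def2-SVP. As for the position of the saddle point along the path, the transition state is early in all eight members.

The optimised structures then give the distance across the closing ring. Among the all-carbon rings they have C6-O7 measuring 2.31 Å at the transition state of the phenyl member, C6-O7 measuring 2.30 Å at the transition state of the 4-cyanophenyl member and C6-O7 measuring 2.30 Å at the transition state of the 3,5-difluorophenyl member. The remaining member of that set has C6-O7 measuring 2.30 Å at the transition state of the 3-(trifluoromethyl)phenyl member. The rings that contain nitrogen have C6-O7 measuring 2.31 Å at the transition state of the 3-pyridyl member and C6-O7 measuring 2.30 Å at the transition state of the 4-pyridyl member. The last two sets have C6-O7 measuring 2.30 Å at the transition state of the 2-furyl member and C6-O7 measuring 2.29 Å at the transition state of the trifluoromethyl member.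

The charges on the two atoms of the new bond can be compared across one member from each kind of group, with the cyano group added to the all-carbon set. The calculation places 0.19 e on C6 at the transition state of the phenyl member and -0.47 e on O7. With the cyano group at the para position, it places 0.21 e on C6 at the transition state of the 4-cyanophenyl member and -0.47 e on O7. With the ring nitrogen at the para position, the charges are 0.20 e on C6 at the transition state of the 4-pyridyl member and -0.47 e on O7. The five-membered ring on C1 comes with 0.19 e on C6 at the transition state of the 2-furyl member and -0.48 e on O7. The three fluorines near C1 come with 0.22 e on C6 at the transition state of the trifluoromethyl member and -0.45 e on O7.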